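`N#C[C:5]#[N+:7][O-:9].CC(=O)/[CH:6]=[CH:4]/Cl>>CC(=O)[C@H:6]1[C:5](C#N)=[N:7][O:9][C@@H:4]1Cl`

`Br[C:5]#[N+:7][O-:9].CC(=O)/[CH:6]=[CH:4]/Cl>>CC(=O)[C@H:6]1[C:5](Br)=[N:7][O:9][C@@H:4]1Cl`

As drawn, from left to right, either reaction is a 1,3-dipolar cycloaddition of a nitrile oxide to an alkene.

The alkene is common to the two reactions, and it is a chain of four carbons. A double bond joins C6 and C4; C6 carries an acetyl group, C4 carries a chlorine atom, and each of these two carbons also carries one hydrogen. The other partner in each reaction is a nitrile oxide, a chain of the three atoms C5, N7 and O9, drawn with a triple bond between C5 and N7, a formal positive charge on N7 and a formal negative charge on O9. Two bonds form in each reaction: C5-C6 forms, and O9-C4 forms. No bond is drawn as breaking. C5-N7 drops to a double bond, and C6-C4 drops to a single bond. The one group that is changed stands directly on C5, an atom that gains a bond: the cyano member has a cyano group there, and the bromo member has a bromine atom. The product of each member is a five-membered ring of C6, C5, N7, O9 and C4, a dihydroisoxazole with stereocentres at C6 and C4.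

Two barriers that lie 1.0 kcal/mol or less apart count as too close to call; the barriers are given in electronic energy, all of them at B3LYP-D3(BJ)/def2-SVP; one set of geometries, from the gas phase, serves both media; the zero of both barriers is the separated molecules.

In the gas phase the barrier is 9.8 kcal/mol for the cyano member and 5.6 kcal/mol for the bromo member, a gap of 4.2 kcal/mol with the bromo member as the lower.

The barriers in a conductor-like polarizable continuum model of acetonitrile are 10.9 kcal/mol for the cyano member and 6.8 kcal/mol for the bromo member: the bromo member has the lower barrier, by 4.1 kcal/mol.

The barriers move by +1.1 kcal/mol for the cyano member and by +1.2 kcal/mol for the bromo member between the gas phase and the conductor-like model of acetonitrile; the gap, the bromo member's barrier less the cyano member's, goes from -4.2 kcal/mol to -4.1 kcal/mol: a move of 0.1 kcal/mol.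

Taking the counted pairs of the class together, 781 pairs of 884 reactions, the same change of medium moves a barrier by 1.6 kcal/mol in the median and a pair's gap by 0.3 kcal/mol, sizes without sign; eight of ten gaps move by 0.7 kcal/mol or less; among the 445 pairs with a called gap in the gas phase the order is the same in the conductor-like model of acetonitrile for 388, the other way round for 1 and too close to call for 56; this pair is one of those counted.

If a further pair of this class is in question, the gap in the conductor-like model of acetonitrile is usually found within 0.7 kcal/mol of the gap in the gas phase; the barriers themselves move at least twice as far: 1.6 kcal/mol in the median against 0.3 kcal/mol; how true the continuum model is lies outside these numbers.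

With 0.1 kcal/mol, the move of this pair's gap lies within the allowance of 0.7 kcal/mol; and the order stands: the lower barrier is the bromo member's in the gas phase and in the conductor-like model of acetonitrile.

How often such an estimate holds was counted on some computed cases of the class; for further cases it may hold less often.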